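The forecaster saw the two drawn reactants, the drawn product, the list of bonds that change and the question that was put; it saw no length, no bond order and no energy from the calculation. The drawn structures already say a good deal. In the names used from here on, partner A is `C=CC[N+:4](=[CH2:5])[O-:2]`, which bears O2, N4 and C5, and partner B is `[CH2:8]=[CH:6]C(F)(F)C(F)(F)F`, which bears C6 and C8. In partner A the nitrogen N4 bears a formal positive charge, an allyl group, a double bond to the unsubstituted methylene carbon C5 and a single bond to the formally negative oxygen O2. In partner B the alkene carbon C6 bears the pentafluoroethyl group and C8 is the terminal methylene end. The product `C=CC[N:4]1[CH2:5][CH2:8][C@@H:6](C(F)(F)C(F)(F)F)[O:2]1` is a saturated ring of five atoms in which N4 sits between O2 and C5. Two new bonds are needed for it: C5-C8 forms and O2-C6 forms. In the drawn product C5-N4 drops to a single bond, and C8-C6 drops to a single bond as well. The reacting atoms form a ring of five atoms at the transition state, and the path considered is the endo one.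

From these structures the forecaster reasoned that both new bonds would be made in a single cycloaddition event. The forecaster reasoned that the unsubstituted C5 would be a small, reactive terminus, and mistook it for the nucleophilic end, which in a nitrone such as partner A is the oxygen. The forecaster argued that the pentafluoroethyl group would pull electron density from the alkene, so that C8 should be the electrophilic end. The contact between C5 and C8 was therefore expected to be the leading one, and the forecaster assumed that C5-C8 would be the shorter of the two forming distances. The forecaster also pictured the fluoroalkyl group on C6 as keeping O2 at a distance, which should stretch O2-C6 further. For the barrier, the forecaster reasoned that counting from the preformed complex would remove part of the cost of bringing two molecules together. It thought that the character of the alkene and the open carbon terminus would help, while the endo arrangement was expected to add some cost. With both forming distances expected to be still long and the ring only partly closed, the forecaster judged that the transition state would lie midway between reactants and product.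

Geometry comes before energy. At the optimised saddle point the carbon-carbon contact appears as C5-C8 measuring 2.14 Å at the transition state, to be set against C5-C8 measuring 1.54 Å at the product end of the path. The blind forecast of 2.15 Å for C5-C8 at the transition state was 0.01 Å too long, which counts as a hit. The carbon-oxygen contact is found as O2-C6 measuring 2.17 Å, and its end value is O2-C6 measuring 1.43 Å at the product end of the path. On this second distance, the blind forecast of 2.35 Å for O2-C6 at the transition state was 0.18 Å too long.

The height of the saddle point needs a convention, stated once: unless something else is named, an energy here is a free energy (harmonic, 1 M) at ωB97M-V/def2-TZVP on geometries from B3LYP-D3(BJ)/def2-SVP in the gas phase, and a barrier is counted from the complex of the two partners. Under it the calculation gives a barrier in free energy (harmonic, 1 M) above the complex of the two partners at ωB97M-V/def2-TZVP//B3LYP-D3(BJ)/def2-SVP in the gas phase that comes to 20.4 kcal/mol. As to that figure, the blind forecast of 20.0 kcal/mol for the barrier in free energy (harmonic, 1 M) above the complex of the two partners at ωB97M-V/def2-TZVP//B3LYP-D3(BJ)/def2-SVP in the gas phase was 0.4 kcal/mol too low, which counts as a hit. The ring closure ends with a reaction energy in free energy (harmonic, 1 M) between the minima at the two ends of the path at ωB97M-V/def2-TZVP//B3LYP-D3(BJ)/def2-SVP in the gas phase that comes to -23.6 kcal/mol.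

What remains is how far along the path the saddle point lies, and that is read from bond orders. A definition is due here: by bond order is meant the Wiberg bond order in the IAO basis, by charge the IAO charge, at B3LYP-D3(BJ)/def2-SVP. For the two new bonds, C5-C8 has covered 42% of the way to its product bond order at the transition state, and O2-C6 has covered 32% of the way to its product bond order. The double bonds that are given up stand at a C5-N4 bond order of 1.36 and a C8-C6 bond order of 1.52, while N4-O2, drawn single in both partner A and the product, stands at a computed bond order of 1.25. On average the two forming bonds stand at 37% of their change in bond order. Regarding the position of the saddle point, the blind forecast that the transition state would be central does not hold: this is an early transition state.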